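What bonds change in the step `C/[CH:2]=[CH:1]/[CH2:4][O:8][c:7]1[cH:3][cH:11][cH:10][cH:9][cH:5]1>>C[C@@H:2]([CH:1]=[CH2:4])[C@@H:3]1[C:7](=[O:8])[CH:5]=[CH:9][CH:10]=[CH:11]1`, and what barrier does the calculation give for it? As drawn, from left to right, this step is a Claisen-type [3,3]-sigmatropic rearrangement of an allyl vinyl or allyl aryl ether, sulfide or amine. As drawn, C7 carries the ether oxygen O8, and its ring neighbours C3 and C5 each bear one hydrogen. On its other side O8 holds the methylene carbon C4 of a butenyl chain. C4 is bonded to C1, which bears one hydrogen and a double bond to C2. C2 bears one hydrogen and the methyl group of the chain, and the drawing places that methyl group and C4 on opposite sides of the double bond. The reactant is therefore an aryl ether with a benzene ring on one side of O8 and the butenyl chain on the other. C3-C2 forms. O8-C4 breaks. C7-O8 rises to a double bond. C4-C1 rises to a double bond. C1-C2 drops to a single bond. In the ring, C3-C7 drops to a single bond, and C3-C11 drops to a single bond. C10-C9 and C5-C7 drop to single bonds as well. C11-C10 rises to a double bond, and C9-C5 rises to a double bond. The product is a six-membered carbon ring with a ketone at C7 and two carbon-carbon double bonds. C3 now bears one hydrogen, C2 and its ring neighbours C7 and C11. C2 bears the methyl group, one hydrogen and a vinyl group made of C1 and C4. Both C2 and C3 are drawn as stereocentres. In the calculation, six of the labelled atoms form a ring of chair shape at the saddle point, and a bond that changes lies outside that ring. The geometries come from B3LYP-D3(BJ)/def2-SVP; the barriers, electronic energies in the gas phase, count from the reactant at its lowest located minimum. From B3LYP-D3(BJ)/def2-SVP to B3LYP-D3(BJ)/def2-TZVP this step's barrier goes from 34.3 kcal/mol to 32.1 kcal/mol: by -2.2 kcal/mol. Of its class 2,091 steps are computed alike: for them that move has a median of -1.3 kcal/mol, and eight of ten lie between -2.2 kcal/mol and -0.1 kcal/mol: this step lies at the lower edge of that span. For a next step of this class computed alike: add the class's median to the barrier at B3LYP-D3(BJ)/def2-SVP and allow for 1.2 kcal/mol: so near the sum came to the barrier at B3LYP-D3(BJ)/def2-TZVP in eight of ten or more of these steps. Held against this step: the sum, 33.0 kcal/mol, lies 0.9 kcal/mol from the barrier at B3LYP-D3(BJ)/def2-TZVP, 32.1 kcal/mol: inside the allowance.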